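`COC(=O)C[C:6](=[CH2:1])[C:2](C(=O)OC)=[N+:5]=[N-:7]`

Read from the structures, an ester group sits on C2 and a methylene group bearing a second ester group sits on C6 in `COC(=O)C[C:6](=[CH2:1])[C:2](C(=O)OC)=[N+:5]=[N-:7]>>COC(=O)C[C:6]1=[C:2](C(=O)OC)[N:5]=[N:7][CH2:1]1`. The step drawn here, read from left to right, is a 1,5-electrocyclisation of a vinyldiazo compound to a 3H-pyrazole. On the left stands an open-chain molecule in which C2 carries the diazo unit, drawn with two consecutive double bonds from C2 through N5 to N7. N5 bears the formal positive charge, and N7, the outer nitrogen, bears the formal negative charge. C2 is singly bonded to C6, and C6 is doubly bonded to C1, an unsubstituted methylene end with two hydrogens. On the right stands a five-membered ring of C1, C6, C2, N5 and N7, with a double bond between the two nitrogens and no formal charges. The one new bond is C1-N7, which joins the methylene end to the outer nitrogen and closes the ring. No bond breaks. C1-C6 drops to a single bond, and C6-C2 rises to a double bond. The carbon-nitrogen bond at C2 is drawn single in the product. By reaction energy is meant the difference between the reactant and the product, each at its lowest located minimum; all energies are electronic energies in the gas phase; both levels are run on one set of geometries, from B3LYP-D3(BJ)/def2-SVP. This step's reaction energy reads -5.4 kcal/mol at M06-2X/def2-TZVP and -9.2 kcal/mol at ωB97M-V/def2-TZVP, a shift of -3.8 kcal/mol. Over 97 counted steps of this class, the same change of level shifts the reaction energy by -3.8 kcal/mol in the median, by -4.5 kcal/mol to -3.5 kcal/mol in eight of ten; among those counted, this step lies inside that span. For a further step of this class, the reaction energy at ωB97M-V/def2-TZVP is estimated as the one at M06-2X/def2-TZVP less 3.8 kcal/mol, give or take 0.7 kcal/mol (how far the span above reaches from its median); the margin is on the shift between the two levels alone, not on how accurate either level is. On this step -5.4 kcal/mol less 3.8 kcal/mol gives -9.2 kcal/mol, which is the value computed at ωB97M-V/def2-TZVP to the tenth.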